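`C[Si](C)(C)C[NH2+:8][BH3-:3].O=[C:9]=[O:4]`

The bonds to make are H8-O4 and H3-C9, the bonds to break are H8-N8 and B3-H3, and we write the whole step on the board as `C[Si](C)(C)C[NH2+:8][BH3-:3].O=[C:9]=[O:4]>>C[Si](C)(C)C[NH:8][BH2:3].O=[CH:9][OH:4]`. As drawn, from left to right, this step is a transfer of two hydrogens from an amine borane to carbon dioxide.

Let us read the left-hand side slowly. N8 carries H8 and a formal plus charge, B3 carries H3 and a formal minus charge, and the trimethylsilylmethyl group stands on N8. So the hydrogen that leaves nitrogen ends up on O4, and the hydrogen that leaves boron ends up on C9. C9-O4 drops to a single bond, and the other oxygen of carbon dioxide remains doubly bonded to C9 on the right-hand side. N8 and B3 are bonded on both sides of the arrow.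

The saddle point between these two sides and the minima on both sides are optimised at B3LYP-D3(BJ)/def2-SVP. The other two levels, PBE0-D3(BJ)/def2-SVP and ωB97X-D/def2-TZVP, are single points on those geometries. How high is the barrier at each of the three? What does each single-point level do to the number from the geometry's own level? And what is the reaction energy at each?

Before any energy we fix the ground rules: barriers are counted from the separated molecules; unless something else is named they are given in electronic energy, in the gas phase, at B3LYP-D3(BJ)/def2-SVP.

We take the shifts ahead of the barriers, starting with the level that keeps the basis set of the geometries: set against B3LYP-D3(BJ)/def2-SVP, PBE0-D3(BJ)/def2-SVP//B3LYP-D3(BJ)/def2-SVP lowers the barrier, counted from the separated molecules, by 1.3 kcal/mol, both in electronic energy in the gas phase. Next comes the level with another functional and another basis set: set against B3LYP-D3(BJ)/def2-SVP, ωB97X-D/def2-TZVP//B3LYP-D3(BJ)/def2-SVP raises the barrier, counted from the separated molecules, by 7.9 kcal/mol, both in electronic energy in the gas phase.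

Now the barriers themselves, in the same order of levels, with the geometry's own level in front: with the saddle point and the minima on both sides kept as optimised at B3LYP-D3(BJ)/def2-SVP, the barrier in electronic energy above the separated molecules in the gas phase comes to 15.6 kcal/mol at B3LYP-D3(BJ)/def2-SVP, 14.3 kcal/mol at PBE0-D3(BJ)/def2-SVP and 23.5 kcal/mol at ωB97X-D/def2-TZVP.

We turn to the two sides of the arrow. The geometry's own level gives a reaction energy in electronic energy between the separate, relaxed molecules of the two sides at B3LYP-D3(BJ)/def2-SVP in the gas phase that comes to 0.8 kcal/mol. The single point on the same basis set gives a reaction energy in electronic energy between the separate, relaxed molecules of the two sides at PBE0-D3(BJ)/def2-SVP//B3LYP-D3(BJ)/def2-SVP in the gas phase that comes to 1.5 kcal/mol. The remaining level gives a reaction energy in electronic energy between the separate, relaxed molecules of the two sides at ωB97X-D/def2-TZVP//B3LYP-D3(BJ)/def2-SVP in the gas phase that comes to 2.6 kcal/mol.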